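`O=[c:3]1[o:2][c:9](-c2ncco2)[n:8][s:5]1`

Here is the drawing, and on its left side C9 carries an oxazole ring, joined through the carbon that lies between that ring's nitrogen and oxygen, while C3 carries a carbonyl oxygen: `O=[c:3]1[o:2][c:9](-c2ncco2)[n:8][s:5]1>>O=[C:3]=[O:2].c1coc([C:9]#[N+:8][S-:5])n1`. As drawn, from left to right, this step is a loss of carbon dioxide from a 1,3,4-oxathiazol-2-one to a nitrile sulfide. The starting material `O=[c:3]1[o:2][c:9](-c2ncco2)[n:8][s:5]1` is a five-membered ring of C3, O2, C9, N8 and S5, in that order, closed by a bond from S5 back to C3. C3 has O2 on one side and S5 on the other, next to its carbonyl oxygen. N8 and S5 carry no substituent, and the ring's double bond is C9-N8. Two bonds break, C9-O2 and S5-C3, and that opens the ring in two places. No bond forms between atoms that were unconnected. On the product side, C3 and O2 belong to carbon dioxide `O=[C:3]=[O:2]`, where C3-O2 is a double bond. The second product `[S-:5][N+:8]#[C:9]c1ncco1` is an open chain running from C9 through N8 to S5. C9-N8 is a triple bond in this chain. N8 bears a formal positive charge, and S5, at the end of the chain, bears a formal negative charge. One set of geometries, optimised at B3LYP-D3(BJ)/def2-SVP, serves both levels; the comparison is of electronic energies in the gas phase; by reaction energy is meant the difference between the separate, relaxed molecules of the two sides. From B3LYP/def2-SVP to B3LYP-D3(BJ)/def2-SVP this step's reaction energy goes from 8.5 kcal/mol to 12.8 kcal/mol: a shift of +4.3 kcal/mol. Among the 261 steps counted for this class, the shift has a median of +4.8 kcal/mol, eight of ten from +4.5 kcal/mol to +5.3 kcal/mol; this step is among those counted and lies under that span. With a further step of this class in hand, add 4.8 kcal/mol to the value at B3LYP/def2-SVP, and the result estimates its reaction energy at B3LYP-D3(BJ)/def2-SVP, give or take 0.5 kcal/mol (how far the span above reaches from its median); it is the shift's spread that the margin measures: how near either level comes to the true value is another matter. For this step the rule yields 8.5 kcal/mol plus 4.8 kcal/mol, that is 13.3 kcal/mol, against 12.8 kcal/mol at B3LYP-D3(BJ)/def2-SVP; the difference, 0.5 kcal/mol, is inside the margin; a step beyond the span's end nearer the median can still lie inside the margin, which is the span's longer side. On the same geometries the more reliable ωB97M-V/def2-TZVP gives this step a reaction energy of +22.3 kcal/mol.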